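`Fc1cc(F)c2c(c1)[C:1](=[O:3])[C@H](c1ccccc1)CO2.[RuH2:6]<-1<-2(<-[C-]#[O+])<-[P](C)(CC[NH:5]1CC[P]2(C)C)C`

Next to Ru6 sit a pair of hydrides, and H6 is the one that travels, from the metal to the ketone carbon C1: `Fc1cc(F)c2c(c1)[C:1](=[O:3])[C@H](c1ccccc1)CO2.[RuH2:6]<-1<-2(<-[C-]#[O+])<-[P](C)(CC[NH:5]1CC[P]2(C)C)C>>Fc1cc(F)c2c(c1)[C@H:1]([O-:3])[C@H](c1ccccc1)CO2.[RuH+:6]<-1<-2(<-[C-]#[O+])<-[P](CC[NH:5]1CC[P]2(C)C)(C)C`

What happens here is the shift of a hydride from a pincer complex of ruthenium to a carbonyl group, as far as the ion pair. At the start Ru6 holds carbon monoxide and an amine pincer with two dimethylphosphino arms. Both energies and geometries rest on OrbMol v2, a neural network potential. The two drawn molecules lie together as a single complex at the start. The partner is a ketone whose carbonyl carbon C1, bonded to O3, sits between a difluorinated benzene ring and the carbon that bears the phenyl group. N5 is the amine nitrogen of the pincer, bonded to Ru6, and it carries H5. In the drawing C1-H6 forms while Ru6-H6 breaks.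

The forecaster had the drawing, the kind of step, the method and a note on the starting form, but no number. The forecaster noted that the hydrides stood opposed across the metal, each weakening the bond of the other, and it judged H6 unusually ready to leave. It reasoned that the electron-rich phosphine arms added to this push, while the lone carbon monoxide only partly offset it. It took the carbonyl at C1 for a good acceptor, thanks to the ring fluorines, though it granted that the aryl ring conjugates with that group, and it expected some hindrance on one face from the neighbouring phenyl-bearing carbon. It expected H5 to lean toward O3, hold the growing alkoxide by a hydrogen bond and pre-organise the approach, and it judged the barrier low, though raised somewhat by separating charge in the gas phase. It reasoned that electrostatic attraction and that hydrogen bond recovered much of the cost of the ion pair, leaving the end slightly uphill. Judging the step mildly endothermic, it placed the saddle point central to slightly late, with the weak metal-hydride bond in little need of stretching and C1-H6 still long.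

OrbMol v2 approximates ωB97M-V/def2-TZVPD, and a small network taught at this level on similar steps corrected its electronic energies. Now for what the calculation found, energies first and geometry after. Barriers are counted from the starting minimum, in gas-phase electronic energy. The step climbs over an activation barrier of 6.0 kcal/mol. The barrier starts from one conformer and arrangement of the partners, and a lower one is not ruled out. On the barrier the forecaster offered 9.0 kcal/mol, which is 3.0 kcal/mol too high. The end lies 3.5 kcal/mol above the start, which leaves an activation barrier of 2.5 kcal/mol for the way back. For end minus start the forecast was 4.0 kcal/mol, 0.5 kcal/mol too high. In one direction, forward or back, the barrier lies near the method's error. Zero-point energy is left out of the electronic energies, and a hydrogen moves in this step.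

Now the travelling hydride itself, the heart of these notes. C1-H6 is 1.60 Å at the top of the barrier. The guess of 1.60 Å for C1-H6 at the saddle met the computed value. At the top of the barrier Ru6-H6 reads 1.75 Å. The guess for Ru6-H6 at the saddle, 1.87 Å, was 0.12 Å too long. The angle Ru6-H6-C1 is 146° at the top of the barrier, and O3-C1 is 1.25 Å at the top of the barrier.

Then the amine side of the complex, with H5 on N5 and O3 on C1. O3···H5 is 2.00 Å at the top of the barrier, and N5-H5 reads 1.02 Å at the top of the barrier. At the top of the barrier the angle N5-H5-O3 comes to 135°. Ru6-N5 is 2.19 Å at the top of the barrier. H5 stays on N5, and at the end it holds O3 in an ion pair, and its own move was not followed. At the end H6 still bridges to Ru6, though no bond is drawn. Bond lengths at the start and the end are left out, as too few were checked.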